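`C=C[C:8]#[N+:7][O-:1].CCS(=O)(=O)[C:9]#[N:6]`

How far along its path does the saddle point of this step lie, and where does that place the step among the others of its class?

The ring of atoms in which the bonds change runs through C8, N7, O1, C9 and N6, and the reaction as drawn shows where each of these atoms stands at the outset: `C=C[C:8]#[N+:7][O-:1].CCS(=O)(=O)[C:9]#[N:6]>>C=C[c:8]1[n:7][o:1][c:9](S(=O)(=O)CC)[n:6]1`. The step drawn here, read from left to right, is a 1,3-dipolar cycloaddition of a nitrile oxide to a nitrile.

The left side holds two molecules. In the nitrile oxide `C=C[C:8]#[N+:7][O-:1]` the reacting atoms are C8, N7 and O1: C8 is triple-bonded to N7, N7 carries a formal positive charge, and O1, joined to N7 by a single bond, carries a formal negative charge. The nitrile `CCS(=O)(=O)[C:9]#[N:6]` contributes C9 and N6, joined by a triple bond, with N6 at the open end of the cyano group.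

C8 bears a vinyl group, and the carbon-carbon double bond of that group is drawn unchanged on the product side. C9 bears an ethylsulfonyl group, bound through its sulfur, which also carries two oxygens and an ethyl group. N7, O1 and N6 bear no substituent on either side of the reaction.

Two new bonds form: C8-N6 joins the carbon end of the nitrile oxide to the nitrogen of the nitrile, and O1-C9 joins the oxygen end to the carbon of the nitrile. No bond breaks as drawn. The two triple bonds, C8-N7 and N6-C9, each stand in the product as a bond of the new ring. The formal charges on N7 and O1 are gone on the product side.

The product `C=C[c:8]1[n:7][o:1][c:9](S(=O)(=O)CC)[n:6]1` has a five-membered ring of two carbons, two nitrogens and one oxygen. Its atoms read C8, N7, O1, C9, N6 in ring order, with the vinyl group still on C8 and the ethylsulfonyl group still on C9.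

At the saddle point the reacting atoms form a ring of five atoms, and C8-N6 and O1-C9 are the two bonds whose progress answers the question.

At B3LYP-D3(BJ)/def2-SVP in the gas phase: electronic energies, counted from the complex of the two partners; a bond's progress is the share made of its change in Wiberg bond order between the path's two ends. The step has a barrier of 14.0 kcal/mol and a reaction energy of -47.3 kcal/mol. At the saddle point C8-N6 measures 2.07 Å (bond order 0.30) and O1-C9 measures 2.19 Å (bond order 0.23). On the mean the two forming bonds have come 22% of their way at the saddle point; the 59 steps of its class computed alike show a median of 21%, eight of ten between 19% and 23%: this step lies at the upper edge of that span, within a point of its end. Of these steps the half with a reaction energy of -52.5 kcal/mol or under has its saddle points at a median of 20%, the other half at 22%: in this class the bonds have come less far at the saddle points of the more downhill steps; this step is of the less downhill half. Taken class by class, 154 classes computed alike: the classes' saddle points lie at a median of 26% in the third with the most downhill median reaction energies (-108.0 kcal/mol to -35.0 kcal/mol), 39% in the middle third, 51% in the third at the uphill end (-10.0 kcal/mol to +38.3 kcal/mol); this step's class, at -52.5 kcal/mol, belongs to the first third; for related steps textbooks know this direction, the more downhill the earlier the saddle point, as the Hammond postulate. Eight of ten or more of the steps of this step's class keep within 2 points of its median; allow for as much on a next step of the class; less far the more downhill that next step is.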